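Bonds to make and break in `C[S@@:5](=[O:1])[CH2:7][CH2:6]C=O>>C[S:5][OH:1].O=C[CH:6]=[CH2:7]`: H6-O1 is new on the product side, while H6-C6 and C7-S5 are gone. As drawn, from left to right, this step is a sulfoxide syn elimination. The left side is one molecule, `C[S@@:5](=[O:1])[CH2:7][CH2:6]C=O`: a three-carbon aldehyde chain whose end methylene C7 is bonded to the sulfinyl sulfur S5. S5 is a stereocentre as drawn, and it carries a methyl group and the doubly bonded oxygen O1. C6 is a methylene carbon holding H6, one further hydrogen and the formyl group. The right side is two molecules. One is methanesulfenic acid, `C[S:5][OH:1]`, in which S5 has a single bond to O1 and O1 bears the former H6. The other is acrolein, `O=C[CH:6]=[CH2:7]`. In it, C6-C7 rises to a double bond, with C7 as the methylene end. H6 passes from C6 to O1. One set of geometries, optimised at B3LYP-D3(BJ)/def2-SVP, serves both levels; reaction energies are differences between the separate, relaxed molecules of the two sides; electronic energies in the gas phase are used throughout. This step's reaction energy is 11.4 kcal/mol at B3LYP-D3(BJ)/def2-SVP and 16.3 kcal/mol at B3LYP-D3(BJ)/def2-TZVP: a shift of +4.9 kcal/mol. Within the class, over 87 counted steps, the median shift is +5.3 kcal/mol and eight of ten fall between +2.9 kcal/mol and +6.2 kcal/mol; among those counted, this step lies inside that span. For a further step in this class, the estimate of the reaction energy at B3LYP-D3(BJ)/def2-TZVP is the value at B3LYP-D3(BJ)/def2-SVP plus 5.3 kcal/mol, give or take 2.4 kcal/mol (how far the span above reaches from its median); the margin is on the shift between the two levels alone, not on how accurate either level is. Applied to this step, the rule turns 11.4 kcal/mol into 16.7 kcal/mol (plus 5.3 kcal/mol); at B3LYP-D3(BJ)/def2-TZVP the calculation gives 16.3 kcal/mol, a gap of 0.4 kcal/mol, inside the margin.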